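`C[CH:8]=[N+:3]=[N-:6].COC(OC)[C:1](C)=[CH2:9]`

I start with the ring of five reacting atoms: C8, N3, N6, C9 and C1. The step as drawn is `C[CH:8]=[N+:3]=[N-:6].COC(OC)[C:1](C)=[CH2:9]>>COC(OC)[C@@:1]1(C)[C@H:8](C)[N:3]=[N:6][CH2:9]1`. The step drawn here, read from left to right, is a 1,3-dipolar cycloaddition of a diazo compound to an alkene.

Now I read the partners. C8 is the carbon end of the diazo compound. It carries a methyl group and one hydrogen. N3 is the central nitrogen, with a formal plus charge. N6 is the terminal nitrogen, with a formal minus charge. In the alkene, C1 carries a methyl group and the carbon with the two methoxy groups. C9 is the methylene end. So the ends of the two partners meet in pairs. C8 goes to C1, and N6 goes to C9. C8-C1 forms. N6-C9 forms. The product is a ring of five atoms. C1-C9 drops to a single bond. C8-N3 drops to a single bond. In the drawn product N3 and N6 share a double bond, and neither nitrogen carries a formal charge. C1 and C8 are stereocentres there.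

That is all the drawing tells me. The rest needs energies and bond orders, and I fix their terms now. Unless something else is named, barriers are counted from the complex of the two partners and given in electronic energy, in the gas phase, at B3LYP-D3(BJ)/def2-SVP. The bond orders are of Wiberg's kind, in the IAO basis and the charges are IAO charges.

I follow the path from the reactant end. I look at the pairs C8 and C1, N6 and C9. 24% into the stretch of the path in which the bonds change, the electronic energy at B3LYP-D3(BJ)/def2-SVP in the gas phase stands at 13.7 kcal/mol above the complex of the two partners; C8-C1 is 2.50 Å long (bond order 0.14), N6-C9 is 2.42 Å long (0.15).

I keep going toward the top. How high is the top of the path? The calculation finds a barrier of 17.0 kcal/mol at B3LYP-D3(BJ)/def2-SVP in the gas phase, in electronic energy, above the complex of the two partners. Beside it stands a barrier of 19.2 kcal/mol at ωB97M-V/def2-TZVP//B3LYP-D3(BJ)/def2-SVP in the gas phase, in electronic energy, above the complex of the two partners.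

Where does the transition state lie? 42% of the stretch of the path in which the bonds change lies before the transition state. Early or late is judged here by the bond orders: on average the two forming bonds have come 34% of their way at the transition state (early under 40%, late over 60%), which makes it early; the place on the way, in per cent of the stretch, is a second measure.

How do the two forming bonds stand against each other there? C8-C1 and N6-C9 are about equally far along at the transition state.

Do C8-C1 and N6-C9 change together or one after the other along the path? Along the path C8-C1 and N6-C9 change together.

Where does each bond reach the middle of its change? C8-C1 reaches half of its change at 53% of the stretch of the path in which the bonds change, and N6-C9 reaches half of its change at 55% of that stretch. The path has a single stage.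

Past the top I return to C8 and C1, and to N6 and C9. I commit to one more stop. 74% into the stretch of the path in which the bonds change, the electronic energy at B3LYP-D3(BJ)/def2-SVP in the gas phase stands at 2.9 kcal/mol above the complex of the two partners; C8-C1 is 1.92 Å long (bond order 0.75), N6-C9 is 1.89 Å long (0.73). From the point at 74% of that stretch the energy has 30.6 kcal/mol yet to fall to the minimum at the product end of the path. The calculation puts the whole step at a reaction energy of -27.7 kcal/mol at B3LYP-D3(BJ)/def2-SVP in the gas phase, in electronic energy, between the minima at the two ends of the path. On the same geometries the more reliable ωB97M-V/def2-TZVP gives this step a reaction energy of -35.3 kcal/mol.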